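The bonds to be made and broken are named here by the atom labels of the reaction as drawn: `C[Si](C)(C)C/[C:4](=[CH:5]/[CH:9]=[CH2:8])[CH:6]=[CH2:2]>>C[Si](C)(C)C[C:4]1=[CH:6][CH2:2][CH2:8][CH:9]=[CH:5]1`. The step drawn here, read from left to right, is a 6 pi electrocyclic ring closure.

Read along the reactant, the carbon chain runs C2, C6, C4, C5, C9, C8, and it is an open triene: C6-C2, C5-C4 and C8-C9 are its three double bonds, and C4-C6 and C9-C5 are the two single bonds between them. C2 and C8, the two ends of the chain, are methylene carbons, each bearing two hydrogens and a single neighbour in the chain. The one bond to be made joins these two ends: C8-C2 forms. No bond of the chain is broken outright. The other five bonds of the chain change their order, in alternation along it. C6-C2 drops to a single bond, C5-C4 drops to a single bond, and C8-C9 drops to a single bond. C4-C6 rises to a double bond, and C9-C5 rises to a double bond.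

The product is a cyclohexadiene: a six-membered ring of carbon atoms with two double bonds in it, joined through one single bond. In that ring C2 and C8 are the two neighbouring methylene carbons, C4-C6 and C9-C5 are the double bonds, and C5-C4 is the single bond between them.

What the step bears beyond the bare triene stands on C4, an inner carbon of the chain: a trimethylsilylmethyl group, that is, a methylene group carrying a silicon atom with three methyl groups on it. The silicon lies one carbon away from C4. C4 is bonded to C5, to C6 and to this substituent, and it carries no hydrogen, whereas C5, C6 and C9 each bear one hydrogen and nothing else. Counted along the chain, the substituted carbon stands two bonds from C2 and three bonds from C8, so the two ends that meet are differently placed with respect to the group. The double bond C5-C4 is drawn with C6 and C9 on the same side of it. In the product the substituent still stands on C4, now a ring carbon joined by its double bond to C6.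

At B3LYP-D3(BJ)/def2-SVP in the gas phase: electronic energies, counted from the minimum at the reactant end of the path; a bond's progress is the share made of its change in Wiberg bond order between the path's two ends. The step has a barrier of 19.1 kcal/mol and a reaction energy of -26.1 kcal/mol. The saddle point has C8-C2 at 2.26 Å (bond order 0.42). The 174 steps of its class, computed alike, have a median of 40% for how far the forming bond has come at the saddle point, and eight of ten lie between 37% and 41%; here it is 41%: this step lies at the upper edge of that span, within a point of its end. Halved at the median of their reaction energies, -22.7 kcal/mol, these steps show a median of 41% at the saddle points of the more downhill half and of 39% in the other half: 2 points apart, the more downhill half the further along, but step by step the tie is weak (a correlation of -0.45 between reaction energy and progress; short of -0.50): in this class the two halves do not part clearly; this step is of the more downhill half. Beside two other classes computed alike, from the most downhill on, each with its median reaction energy and the median of how far the bonds have come at its saddle points: a Curtius rearrangement, 165 steps: -47.7 kcal/mol, 35%; this step's class, 174 steps: -22.7 kcal/mol, 40%; a 1,3-shift of a silyl group from nitrogen to oxygen, 46 steps: +9.2 kcal/mol, 51%. On a next step of this step's class allow for 3 points to either side of the class's median: eight of ten or more of its steps lie within that. At the more reliable ωB97M-V/def2-TZVP the median reaction energy for the Curtius rearrangement would be about -56 kcal/mol in place of -47.7 kcal/mol.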